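`CO[C@@H:1]1[C:2](=O)[CH:8]=[C:5]1Cc1ccccc1`

Start with the four-membered ring. C1 carries the methoxy group and a hydrogen, C2 is the carbonyl carbon, C5 carries the benzyl group, and C8 carries a hydrogen. Here is the step as drawn: `CO[C@@H:1]1[C:2](=O)[CH:8]=[C:5]1Cc1ccccc1>>CO/[CH:1]=[C:5](\Cc1ccccc1)[CH:8]=[C:2]=O`. What changes? C2-C1 breaks, C5-C1 rises to a double bond, C8-C5 drops to a single bond, and C2-C8 rises to a double bond.

As drawn, from left to right, this step is an electrocyclic ring opening of a cyclobutenone to a vinylketene.

What should the methoxy group do to the climb? The forecaster reasoned that it should turn outward, away from the forming ketene. It expected that outward turn to bring the barrier under that of the bare ring. And the balance between the two sides? The forecaster argued that opening the ring and extending the conjugation should roughly offset the lost carbon-carbon bond and the new ketene. It thought the methoxy group should also favour the open form. You would then expect the two sides to lie close in energy, with the open form just above the ring.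

Now, how high is the climb? Unless something else is named, an energy here is an electronic energy at ωB97M-V/def2-TZVP on geometries from B3LYP-D3(BJ)/def2-SVP in the gas phase, and a barrier is counted from the reactant at its lowest located minimum. The calculation finds a barrier of 25.9 kcal/mol in electronic energy above the reactant at its lowest located minimum at ωB97M-V/def2-TZVP//B3LYP-D3(BJ)/def2-SVP in the gas phase. The blind forecast of 26.0 kcal/mol for the barrier in electronic energy above the reactant at its lowest located minimum at ωB97M-V/def2-TZVP//B3LYP-D3(BJ)/def2-SVP in the gas phase came out 0.1 kcal/mol too high, which counts as a hit.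

Is that the only barrier you can quote? Zero-point energy is the vibrational energy that a molecule keeps even at absolute zero. Count it in and you get a barrier of 23.9 kcal/mol in electronic energy with zero-point energy above the reactant at its lowest located minimum at ωB97M-V/def2-TZVP//B3LYP-D3(BJ)/def2-SVP in the gas phase. Next comes a barrier of 24.1 kcal/mol in enthalpy above the reactant at its lowest located minimum at ωB97M-V/def2-TZVP//B3LYP-D3(BJ)/def2-SVP in the gas phase. For the free energy you have a barrier of 22.8 kcal/mol in free energy (harmonic, 1 atm) above the reactant at its lowest located minimum at ωB97M-V/def2-TZVP//B3LYP-D3(BJ)/def2-SVP in the gas phase. What about the low modes? Their treatment gives a barrier of 23.4 kcal/mol in free energy (low modes after Grimme, 1 atm) above the reactant at its lowest located minimum at ωB97M-V/def2-TZVP//B3LYP-D3(BJ)/def2-SVP in the gas phase. And the standard state? Change it and you read a barrier of 22.8 kcal/mol in free energy (harmonic, 1 M) above the reactant at its lowest located minimum at ωB97M-V/def2-TZVP//B3LYP-D3(BJ)/def2-SVP in the gas phase. With the low modes treated as before, you arrive at a barrier of 23.4 kcal/mol in free energy (low modes after Grimme, 1 M) above the reactant at its lowest located minimum at ωB97M-V/def2-TZVP//B3LYP-D3(BJ)/def2-SVP in the gas phase.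

Now keep the geometries and change the method. On the geometries optimised at B3LYP-D3(BJ)/def2-SVP, the saddle point's and those of the minima on both sides, the barrier in electronic energy above the reactant at its lowest located minimum in the gas phase comes to 22.6 kcal/mol at B3LYP-D3(BJ)/def2-SVP, 23.1 kcal/mol at B3LYP-D3(BJ)/6-31G(d), 25.0 kcal/mol at PBE0-D3(BJ)/def2-SVP, 23.4 kcal/mol at PBE0-D3(BJ)/def2-TZVP and 25.9 kcal/mol at ωB97M-V/def2-TZVP. How far does each method sit from the geometry's own level? In electronic energy in the gas phase, the change from B3LYP-D3(BJ)/def2-SVP to B3LYP-D3(BJ)/6-31G(d)//B3LYP-D3(BJ)/def2-SVP moves the barrier, counted from the reactant at its lowest located minimum, by 0.5 kcal/mol, which counts as about the same. In electronic energy in the gas phase, the change from B3LYP-D3(BJ)/def2-SVP to PBE0-D3(BJ)/def2-SVP//B3LYP-D3(BJ)/def2-SVP raises the barrier, counted from the reactant at its lowest located minimum, by 2.3 kcal/mol. In electronic energy in the gas phase, the change from B3LYP-D3(BJ)/def2-SVP to PBE0-D3(BJ)/def2-TZVP//B3LYP-D3(BJ)/def2-SVP moves the barrier, counted from the reactant at its lowest located minimum, by 0.8 kcal/mol, which counts as about the same.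

Where does the step lead? The calculation has a reaction energy of -0.2 kcal/mol in electronic energy between the minima at the two ends of the path at ωB97M-V/def2-TZVP//B3LYP-D3(BJ)/def2-SVP in the gas phase. The opening shows a reaction energy of -3.6 kcal/mol in electronic energy between the minima at the two ends of the path at B3LYP-D3(BJ)/def2-SVP in the gas phase. The vinylketene ends with a reaction energy of -0.7 kcal/mol in electronic energy between the separate, relaxed molecules of the two sides at ωB97M-V/def2-TZVP//B3LYP-D3(BJ)/def2-SVP in the gas phase. The blind forecast of 1.0 kcal/mol for the reaction energy in electronic energy between the separate, relaxed molecules of the two sides at ωB97M-V/def2-TZVP//B3LYP-D3(BJ)/def2-SVP in the gas phase came out 1.7 kcal/mol too high, which counts as a hit.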